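What does this step do to its atoms, and how far can I carry its numbers over to a further step like it?

Start with the groups on the reacting atoms, as drawn: `CC(C)(c1ccco1)[C:1]#[CH:9].C1CO[BH:4]O1>>CC(C)(c1ccco1)[C:1](=[CH2:9])[B:4]1OCCO1`. The step drawn here, read from left to right, is a hydroboration of an alkyne by a free monomeric borane, boron and hydrogen adding to one side over four centres.

On the left stand two molecules. The alkyne `[CH:9]#[C:1]C(C)(C)c1ccco1` has the triple bond C1-C9. C9 stands at the end of the chain and carries one hydrogen. C1 carries a carbon that bears two methyl groups and a furan ring, attached through the ring carbon next to the ring oxygen. The borane `[BH:4]1OCCO1` is a five-membered ring of B4, two oxygens and two carbons: each oxygen is bonded to B4, and the two carbons link the oxygens to each other. B4 has three bonds, to those two oxygens and to H4.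

On the right stands one molecule, the alkene `[CH2:9]=[C:1]([B:4]1OCCO1)C(C)(C)c1ccco1`. Two bonds are new there: C1-B4 and C9-H4. One bond is gone: B4-H4. H4 passes from B4 to C9, and the boron is bonded to C1, the alkyne carbon that bears the group with the furan ring. C1-C9, drawn triple on the left, is drawn double on the right. C9 is now a methylene end with two hydrogens, the former H4 and the one it had from the start. C1 is bonded to C9, to B4 and to the carbon with the methyl groups and the furan ring. B4 is bonded to C1 and the two ring oxygens.

A reaction energy is the difference between the separate, relaxed molecules of the two sides; both levels are run on one set of geometries, from B3LYP-D3(BJ)/def2-SVP; electronic energies in the gas phase are used throughout. For this step the calculation gives a reaction energy of -52.0 kcal/mol at B3LYP-D3(BJ)/def2-SVP and of -46.3 kcal/mol at B3LYP-D3(BJ)/def2-TZVP: the reaction energy shifts by +5.7 kcal/mol. Among the 155 steps counted for this class, the median shift is +4.6 kcal/mol and eight of ten fall between +4.1 kcal/mol and +5.4 kcal/mol; this step, one of those counted, lies over that span. With a further step of this class in hand, its reaction energy at B3LYP-D3(BJ)/def2-SVP plus 4.6 kcal/mol stands for the one at B3LYP-D3(BJ)/def2-TZVP, give or take 0.8 kcal/mol, that span's farthest reach from its median; the margin is on the shift between the two levels alone, not on how accurate either level is. Worked on this step, -52.0 kcal/mol plus 4.6 kcal/mol makes -47.4 kcal/mol; at B3LYP-D3(BJ)/def2-TZVP the calculation gives -46.3 kcal/mol; the two values lie 1.1 kcal/mol apart, outside the margin; without the median shift the two values lie 5.7 kcal/mol apart.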